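On seeing the two structures the forecaster reasoned that the methylsulfonyl group should drain density from the diene. The step as drawn: `CS(=O)(=O)[C:3]([CH:6]=[CH2:8])=[CH2:1].c1coc([CH:4]=[O:7])n1>>CS(=O)(=O)[C:3]1=[CH:6][CH2:8][O:7][C@@H:4](c2ncco2)[CH2:1]1`.

The step drawn here, read from left to right, is a hetero-Diels-Alder reaction of a diene with a heterodienophile. Partner A is `[CH2:8]=[CH:6][C:3](=[CH2:1])S(C)(=O)=O`, which bears C1, C3, C6 and C8, and partner B is `[O:7]=[CH:4]c1ncco1`, which bears C4 and O7.

Reading the drawing first. C3 carries the sulfonyl group, is double-bonded to C1 and singly bonded to C6, and C6 is double-bonded to C8. C4 carries the oxazole ring and is double-bonded to O7. Two bonds form, C1-C4 and C8-O7, and the product has a ring of six atoms: C1, C3, C6, C8, O7 and C4. In that ring C3-C6 rises to a double bond, while C1-C3, C6-C8 and C4-O7 each drop to a single bond. The sulfonyl group stays on C3, now on the ring alkene.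

Back to the forecaster's line of thought, since I want it on record before any numbers. The forecaster reasoned that C1 should be the electrophilic terminus of partner A and that C8 should stay comparatively nucleophilic. It reasoned that C4 should be the electrophilic end of the carbonyl and O7 the nucleophilic end. The forecaster concluded that neither pairing would offer a strong push-pull. It expected C8-O7 to be longer than C1-C4 at the transition state. The forecaster expected that transition state to lie neither early nor late, a central one. For the barrier, the forecaster reasoned that an aldehyde should be a poor dienophile with no catalyst present. It reasoned that the sulfonyl group should deactivate the diene as well. It expected a barrier above that of a normal carbon-carbon reaction of an activated pair.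

Now the calculation, starting with the convention: unless something else is named, an energy here is an electronic energy at ωB97M-V/def2-TZVP on geometries from B3LYP-D3(BJ)/def2-SVP in the gas phase and a barrier is counted from the separated molecules. A first number for the climb is a barrier of 17.7 kcal/mol at B3LYP-D3(BJ)/def2-SVP in the gas phase, in electronic energy, above the separated molecules. The figure I want to remember is a barrier of 23.4 kcal/mol at ωB97M-V/def2-TZVP//B3LYP-D3(BJ)/def2-SVP in the gas phase, in electronic energy, above the separated molecules. The blind forecast of 26.0 kcal/mol for the barrier in electronic energy above the separated molecules at ωB97M-V/def2-TZVP//B3LYP-D3(BJ)/def2-SVP in the gas phase proved 2.6 kcal/mol too high.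

For the step as a whole there is a -33.4 kcal/mol reaction energy at ωB97M-V/def2-TZVP//B3LYP-D3(BJ)/def2-SVP in the gas phase, in electronic energy, between the separate, relaxed molecules of the two sides. Along the path the bonds change in one stage.

What does reaching the saddle point cost each molecule? The electronic distortion energy of partner A at B3LYP-D3(BJ)/def2-SVP in the gas phase, 25.2 kcal/mol, is larger than that of partner B, 11.4 kcal/mol. The two distorted partners then meet with an electronic interaction energy of -19.0 kcal/mol between the two distorted partners at the transition state at B3LYP-D3(BJ)/def2-SVP in the gas phase.

Next, the geometry of that saddle point, the exo one, with the reacting atoms in a ring of six. The carbon end of the new ring shows C1-C4 measuring 2.22 Å at the transition state. The forecast of 2.10 Å for C1-C4 proved 0.12 Å too short, which counts as a hit. At the oxygen end the optimised structure has C8-O7 measuring 1.91 Å. The forecast of 2.22 Å for C8-O7 proved 0.31 Å too long. The guess that C8-O7 would be longer than C1-C4 at the transition state did not hold. For scale, the finished bonds are C1-C4 measuring 1.54 Å at the product end of the path and C8-O7 measuring 1.42 Å.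

Last question for these notes: how far have the bonds come? By bond order is meant the Wiberg bond order in the IAO basis, by charge the IAO charge, at B3LYP-D3(BJ)/def2-SVP. On charge, partner A has given up 0.18 e of charge at the transition state, and partner B has taken up 0.18 e of charge at the transition state. For the new bonds, the bond order of C1-C4 at the transition state, 0.37, is smaller than that of C8-O7, 0.44. The old framework of partner A stands at C3-C6 with a bond order of 1.42 at the transition state, C1-C3 with a bond order of 1.45 and C6-C8 with a bond order of 1.37. The carbonyl of partner B has C4-O7 with a bond order of 1.43. C1-C4 has made 38% of its change in bond order, and C8-O7 has made 46% of its change in bond order. The two forming bonds have made 42% of their change in bond order on average, and the structure has a synchronicity of 0.91 at the transition state. The blind forecast that the transition state would be central holds: this is a central transition state.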